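`O[C:7](O)=[O:3].C/[CH:9]=[CH:2]\N`

The bonds change in a ring of four atoms at the saddle point: C2, C7, O3 and C9. The two molecules that meet are `O[C:7](O)=[O:3]`, whose carbon C7 carries two hydroxyl groups and a double bond to O3, and `C/[CH:9]=[CH:2]\N`, in which C9 bears a methyl group and C2 an amino group across a carbon-carbon double bond. Two bonds form: C2-C7 is a new bond from the amino-bearing carbon to the carbonyl carbon, and C9-O3 is a new bond from the methyl-bearing carbon to the carbonyl oxygen. In the same step C2-C9 drops to a single bond, and C7-O3 drops to a single bond as well. The product `C[CH:9]1[O:3][C:7](O)(O)[CH:2]1N` is drawn as a four-membered ring with one oxygen in it; both hydroxyl groups stay on C7.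

The saddle point and the minima on both sides were optimised at B3LYP-D3(BJ)/def2-SVP in the gas phase; the other levels are single points on those geometries. How high is the barrier of this ring closure, and how does the number differ when the level is changed? What does the dispersion term contribute? As a convention, barriers are counted from the separated molecules; unless something else is named they are given in electronic energy, in the gas phase, at B3LYP-D3(BJ)/def2-SVP.

The shifts are taken one level after another. With respect to the dispersion correction, at B3LYP-D3(BJ)/def2-SVP, in electronic energy, the D3(BJ) dispersion term lowers the barrier, counted from the separated molecules, by 5.5 kcal/mol. For the other functional and basis set, in electronic energy in the gas phase, the change from B3LYP-D3(BJ)/def2-SVP to M06-2X/def2-TZVP//B3LYP-D3(BJ)/def2-SVP raises the barrier, counted from the separated molecules, by 2.3 kcal/mol.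

The barriers themselves come next: with the saddle point and the minima on both sides kept as optimised at B3LYP-D3(BJ)/def2-SVP, the barrier in electronic energy above the separated molecules in the gas phase comes to 59.8 kcal/mol at B3LYP-D3(BJ)/def2-SVP, 65.2 kcal/mol at B3LYP/def2-SVP and 62.1 kcal/mol at M06-2X/def2-TZVP.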